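Let us start at the board with the two molecules and what is drawn on them: `C[C:5]1=[CH:9][CH:7]=[CH:1]C1.CN(C)C(=O)[C:2]#[CH:6]>>CN(C)C(=O)[C:2]1=[CH:6][C@@:5]2(C)C[C@@H:1]1[CH:7]=[CH:9]2`. C5 bears the methyl group and is joined to the methylene carbon of the five-membered ring. C1 bears one hydrogen and is joined to that same methylene carbon. On the alkyne, C2 bears the dimethylamide group and C6 bears a hydrogen. Two bonds form, C5-C6 and C1-C2. C5-C9 drops to a single bond, C7-C1 drops to a single bond, and C9-C7 rises to a double bond. The triple bond C6-C2 becomes a double bond. Through C5, C9, C7, C1, C2 and C6 we count a ring of six atoms at the transition state.

The step drawn here, read from left to right, is a Diels-Alder reaction with an alkyne as the dienophile. Turning an acyl group about its bond to the alkyne carbon can give more than one saddle point, and only one of them is given here, so its barrier is not shown to be the lowest; a check of eight reactions of amide, aldehyde, trifluoromethyl ketone and diester alkynes (b3lyp-d3bj with def2-svp, up to five starts each) found two to four, the two lowest about the same in height on six, close on two.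

What could we say from the drawing alone? From these structures the forecaster reasoned that the dimethylamide group would lower the empty pi orbital of the alkyne. It reasoned that the methyl group on C5 would raise the filled orbital of the diene. It expected some cost at the saddle, since C5 would become a quaternary bridgehead. The forecaster argued that pairing C2 with C1 and C5 with C6 should keep the two substituents apart. It concluded that a cyclic diene locked for reaction should react readily. For the overall energy the forecaster reasoned that two pi bonds would give way to two new single bonds. It expected the one-carbon bridge of the product to be the only penalty. It thought that an alkyne should release more energy here than the corresponding alkene.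

Now we need a convention for the board: here the level is ωB97M-V/def2-TZVP//B3LYP-D3(BJ)/def2-SVP in the gas phase, energies are told in electronic energy and a barrier is measured from the separated molecules, save where something else is named. For this saddle point the calculation finds a barrier that comes to 15.7 kcal/mol above the separated molecules, in electronic energy at ωB97M-V/def2-TZVP//B3LYP-D3(BJ)/def2-SVP in the gas phase. The blind forecast of 17.0 kcal/mol for the barrier in electronic energy above the separated molecules at ωB97M-V/def2-TZVP//B3LYP-D3(BJ)/def2-SVP in the gas phase proved 1.3 kcal/mol too high, which counts as a hit.

So how many barriers does this one saddle point have? Zero-point energy comes in next, and we write a barrier that comes to 17.0 kcal/mol above the separated molecules, in electronic energy with zero-point energy at ωB97M-V/def2-TZVP//B3LYP-D3(BJ)/def2-SVP in the gas phase. Going from electronic energy to electronic energy with zero-point energy at B3LYP-D3(BJ)/def2-SVP in the gas phase raises the barrier, counted from the separated molecules, by 1.3 kcal/mol. The enthalpy of activation is the heat content of the saddle point minus that of the separated molecules, with zero-point and thermal energy counted in. For this kind of energy the calculation has a barrier that comes to 16.4 kcal/mol above the separated molecules, in enthalpy at ωB97M-V/def2-TZVP//B3LYP-D3(BJ)/def2-SVP in the gas phase. Going from electronic energy to enthalpy at B3LYP-D3(BJ)/def2-SVP in the gas phase moves the barrier, counted from the separated molecules, by 0.7 kcal/mol: the two values count as about the same. With free energy we arrive at a barrier that comes to 29.8 kcal/mol above the separated molecules, in free energy (harmonic, 1 atm) at ωB97M-V/def2-TZVP//B3LYP-D3(BJ)/def2-SVP in the gas phase. Going from electronic energy to free energy (harmonic, 1 atm) at B3LYP-D3(BJ)/def2-SVP in the gas phase raises the barrier, counted from the separated molecules, by 14.1 kcal/mol. The low modes come next, and we get a barrier that comes to 30.7 kcal/mol above the separated molecules, in free energy (low modes after Grimme, 1 atm) at ωB97M-V/def2-TZVP//B3LYP-D3(BJ)/def2-SVP in the gas phase. Going from electronic energy to free energy (low modes after Grimme, 1 atm) at B3LYP-D3(BJ)/def2-SVP in the gas phase raises the barrier, counted from the separated molecules, by 15.0 kcal/mol. Then we turn to the standard state, where the two treatments give a barrier that comes to 27.9 kcal/mol above the separated molecules, in free energy (harmonic, 1 M) at ωB97M-V/def2-TZVP//B3LYP-D3(BJ)/def2-SVP in the gas phase and a barrier that comes to 28.8 kcal/mol above the separated molecules, in free energy (low modes after Grimme, 1 M) at ωB97M-V/def2-TZVP//B3LYP-D3(BJ)/def2-SVP in the gas phase.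

We now keep the structures fixed and turn to the level of theory. One set of structures, the saddle point and the minima on both sides as optimised at B3LYP-D3(BJ)/def2-SVP, gives a barrier in electronic energy above the separated molecules in the gas phase of 10.8 kcal/mol at B3LYP-D3(BJ)/def2-SVP, 9.9 kcal/mol at B3LYP-D3(BJ)/6-31G(d), 14.6 kcal/mol at ωB97X-D/def2-SVP and 15.7 kcal/mol at ωB97M-V/def2-TZVP. Taking the functionals and basis sets one at a time, going from B3LYP-D3(BJ)/def2-SVP to B3LYP-D3(BJ)/6-31G(d)//B3LYP-D3(BJ)/def2-SVP, in electronic energy in the gas phase, moves the barrier, counted from the separated molecules, by 0.9 kcal/mol: the two values count as about the same. Going from B3LYP-D3(BJ)/def2-SVP to ωB97X-D/def2-SVP//B3LYP-D3(BJ)/def2-SVP, in electronic energy in the gas phase, raises the barrier, counted from the separated molecules, by 3.8 kcal/mol.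

Where does the step lead? The path ends at a reaction energy that comes to -28.3 kcal/mol between the minima at the two ends of the path, in electronic energy at ωB97M-V/def2-TZVP//B3LYP-D3(BJ)/def2-SVP in the gas phase. We also note a reaction energy that comes to -25.1 kcal/mol between the minima at the two ends of the path, in electronic energy at B3LYP-D3(BJ)/def2-SVP in the gas phase. The two sides give a reaction energy that comes to -37.2 kcal/mol between the separate, relaxed molecules of the two sides, in electronic energy at ωB97M-V/def2-TZVP//B3LYP-D3(BJ)/def2-SVP in the gas phase. The blind forecast of -45.0 kcal/mol for the reaction energy in electronic energy between the separate, relaxed molecules of the two sides at ωB97M-V/def2-TZVP//B3LYP-D3(BJ)/def2-SVP in the gas phase proved 7.8 kcal/mol too low.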